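`C[C@:3](c1cccc(Cl)c1)([CH2:6][CH:9]=[CH2:1])[CH:2]=[CH2:4]`

I look at C3 in `C[C@:3](c1cccc(Cl)c1)([CH2:6][CH:9]=[CH2:1])[CH:2]=[CH2:4]>>C/[C:3](c1cccc(Cl)c1)=[CH:2]\[CH2:4][CH2:1][CH:9]=[CH2:6]`. It carries a methyl group, a meta-chlorophenyl ring, a vinyl group and an allyl group. That makes four carbon substituents, so C3 is quaternary. The vinyl group is C2 and C4. The allyl group runs from C6 through C9 to C1. The two chain ends, C4 and C1, are the atoms that must meet.

I commit to the bonds. C1-C4 forms. C6-C3 breaks. C9-C6 rises to a double bond. C3-C2 rises to a double bond. C1-C9 drops to a single bond. C2-C4 drops to a single bond.

As drawn, from left to right, this step is a Cope rearrangement.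

The reacting atoms form a ring of six atoms, and the transition state is a chair.

What would one expect from the drawing alone? The forecaster reasoned that the product would trade one terminal alkene for a trisubstituted alkene conjugated with the aryl ring. It expected the loss of the fully substituted carbon to add to that. Both effects should make the step distinctly exothermic. The barrier should sit under that of an unsubstituted parent. The forecaster argued that the aryl group on C3 would stabilize radical-like character at that carbon. It expected the lengthening of C6-C3 to help as well. The pull of the product should help too.

Now I need the height of the climb. Unless something else is named, an energy here is an electronic energy at ωB97M-V/def2-TZVP on geometries from B3LYP-D3(BJ)/def2-SVP in the gas phase and a barrier is counted from the reactant at its lowest located minimum. The calculation arrives at a 36.6 kcal/mol barrier at ωB97M-V/def2-TZVP//B3LYP-D3(BJ)/def2-SVP in the gas phase, in electronic energy, above the reactant at its lowest located minimum. The blind forecast of 28.0 kcal/mol for the barrier in electronic energy above the reactant at its lowest located minimum at ωB97M-V/def2-TZVP//B3LYP-D3(BJ)/def2-SVP in the gas phase lies 8.6 kcal/mol under the calculated value.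

Next I ask where the count starts. The reactant end of the path is a starting point of its own. That start brings a 34.0 kcal/mol barrier at ωB97M-V/def2-TZVP//B3LYP-D3(BJ)/def2-SVP in the gas phase, in electronic energy, above the minimum at the reactant end of the path.

I keep the structures and vary the level. One set of structures, the saddle point and the minima on both sides as optimised at B3LYP-D3(BJ)/def2-SVP, gives a barrier in electronic energy above the reactant at its lowest located minimum in the gas phase of 28.8 kcal/mol at B3LYP-D3(BJ)/def2-SVP, 28.4 kcal/mol at B3LYP-D3(BJ)/def2-TZVP, 37.0 kcal/mol at ωB97X-D/def2-SVP, 36.6 kcal/mol at ωB97X-D/def2-TZVP and 36.6 kcal/mol at ωB97M-V/def2-TZVP. I take the shifts one at a time. The basis set alone comes up: in electronic energy in the gas phase, the change from B3LYP-D3(BJ)/def2-SVP to B3LYP-D3(BJ)/def2-TZVP//B3LYP-D3(BJ)/def2-SVP moves the barrier, counted from the reactant at its lowest located minimum, by 0.4 kcal/mol: the two values count as about the same. Then the functional alone: in electronic energy in the gas phase, the change from B3LYP-D3(BJ)/def2-SVP to ωB97X-D/def2-SVP//B3LYP-D3(BJ)/def2-SVP raises the barrier, counted from the reactant at its lowest located minimum, by 8.2 kcal/mol. Last, both at once: in electronic energy in the gas phase, the change from B3LYP-D3(BJ)/def2-SVP to ωB97X-D/def2-TZVP//B3LYP-D3(BJ)/def2-SVP raises the barrier, counted from the reactant at its lowest located minimum, by 7.8 kcal/mol.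

Where does the step lead? The path ends at a -5.7 kcal/mol reaction energy at ωB97M-V/def2-TZVP//B3LYP-D3(BJ)/def2-SVP in the gas phase, in electronic energy, between the minima at the two ends of the path. I also note a -8.3 kcal/mol reaction energy at B3LYP-D3(BJ)/def2-SVP in the gas phase, in electronic energy, between the minima at the two ends of the path. Next comes a -3.3 kcal/mol reaction energy at ωB97M-V/def2-TZVP//B3LYP-D3(BJ)/def2-SVP in the gas phase, in electronic energy, between the reactant and the product, each at its lowest located minimum. The blind forecast of -11.0 kcal/mol for the reaction energy in electronic energy between the reactant and the product, each at its lowest located minimum at ωB97M-V/def2-TZVP//B3LYP-D3(BJ)/def2-SVP in the gas phase lies 7.7 kcal/mol under the calculated value.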